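The question: what stands on each side of this step, which bonds change between those sides, and how does the step stand in its class? In `c1cncc([N+:4](=[CH2:5])[CH-:1]/[CH:9]=[CH:2]\[CH3:8])c1>>c1cncc([N:4]([CH3:5])/[CH:1]=[CH:9]\[CH:2]=[CH2:8])c1`, the reacting carbons are C8, a methyl carbon attached to C2, and C5, a methylene carbon doubly bonded to N4. As drawn, from left to right, this step is a [1,6] shift of hydrogen from a methyl group, cis to the dipole on the far carbon of the vinyl group, to the methylene end of a vinyl azomethine ylide, giving an N-methyl-1-aminodiene. On the reactant side, N4 carries a formal positive charge and three substituents: C5, C1 and a pyridine ring, bonded through a ring carbon that is separated from the ring nitrogen by one further carbon. C1 carries a formal negative charge and one hydrogen, and it is bonded to C9. C9 and C2 are joined by a double bond, and each of them carries one hydrogen. The product is neutral: N4 is an amine nitrogen bearing the pyridine ring, C1 and the new methyl group at C5. The new bond on the product side is H8-C5, and the bond gone is H8-C8: H8 passes from C8 to C5. N4-C5 drops to a single bond. C2-C9 drops to a single bond. C9-C1 rises to a double bond, and C8-C2 rises to a double bond. C8 in the product is a terminal methylene carbon. A reaction energy is the difference between the reactant and the product, each at its lowest located minimum; the energies are electronic, in the gas phase; one set of geometries, optimised at B3LYP-D3(BJ)/def2-SVP, serves both levels. The reaction energy of this step is -28.9 kcal/mol at M06-2X/def2-TZVP, -29.7 kcal/mol at ωB97M-V/def2-TZVP, a shift of -0.8 kcal/mol. For this class (127 counted steps), the shift has its median at -1.7 kcal/mol; -2.6 kcal/mol to -1.0 kcal/mol holds eight of ten; this step is among those counted and lies over that span. With a further step of this class in hand, its reaction energy at M06-2X/def2-TZVP less 1.7 kcal/mol stands for the one at ωB97M-V/def2-TZVP, give or take 0.9 kcal/mol (how far that span reaches from its median); such a margin covers the move from one level to the other and says nothing of the error left at the second; the margin, 0.9 kcal/mol, is more than half of the median's 1.7 kcal/mol: the rule tells which way the reaction energy shifts rather than by how much. This step by the rule: -28.9 kcal/mol less 1.7 kcal/mol comes to -30.6 kcal/mol, against -29.7 kcal/mol at ωB97M-V/def2-TZVP, 0.9 kcal/mol away, inside the margin; if the 1.7 kcal/mol is left out, the gap comes to 0.8 kcal/mol, which is less: this step fares better without the rule; since the margin is the span's longer side, a step beyond the end nearer the median can still lie inside it.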